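`COC(=O)[C:7](C)=[N+:2]=[N-:3].c1coc(C[C:6]#[CH:8])n1`

Start with what you can see in the drawing. C7 of the diazo compound carries a methyl group and the ester group, and N2 stands next to it, with N3 at the end of the chain. On the alkyne, C8 is the terminal carbon with its hydrogen, and C6 carries the methylene group bound to the oxazole ring. The step as drawn is `COC(=O)[C:7](C)=[N+:2]=[N-:3].c1coc(C[C:6]#[CH:8])n1>>COC(=O)[C@:7]1(C)[N:2]=[N:3][C:6](Cc2ncco2)=[CH:8]1`. As drawn, from left to right, this step is a 1,3-dipolar cycloaddition of a diazo compound to an alkyne. Which bonds form? C7-C8 and N3-C6 are the two new bonds. The product holds a five-membered ring.

What barrier would you expect from these structures? The forecaster reasoned that the ester group on C7 would withdraw electron density from the dipole and slow attack on an alkyne with no activating group. The forecaster expected a barrier in the upper part of the range for such additions. And the energy of the whole step? The forecaster argued that a closing ring with two new sigma bonds should make the step strongly favourable. It reasoned that the quaternary C7 should interrupt conjugation in the product. It also reasoned that conjugation of the diazo ester with its carbonyl should trim the energy released. The forecaster expected a clearly exothermic step, short of extreme.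

Now to the calculation. From here on we need one convention: the setting, unless another is named: electronic energy, ωB97M-V/def2-TZVP//B3LYP-D3(BJ)/def2-SVP, the gas phase, with a barrier measured from the separated molecules. How high is the saddle point? The calculation gives a 16.3 kcal/mol barrier above the separated molecules, in electronic energy at ωB97M-V/def2-TZVP//B3LYP-D3(BJ)/def2-SVP in the gas phase. The blind forecast of 21.0 kcal/mol for the barrier in electronic energy above the separated molecules at ωB97M-V/def2-TZVP//B3LYP-D3(BJ)/def2-SVP in the gas phase turned out 4.7 kcal/mol too high.

Your first stop is zero-point energy, where you meet a 17.1 kcal/mol barrier above the separated molecules, in electronic energy with zero-point energy at ωB97M-V/def2-TZVP//B3LYP-D3(BJ)/def2-SVP in the gas phase. The enthalpy of activation is the heat content of the saddle point minus that of the separated molecules, with zero-point and thermal energy counted in. For enthalpy, you find a 16.7 kcal/mol barrier above the separated molecules, in enthalpy at ωB97M-V/def2-TZVP//B3LYP-D3(BJ)/def2-SVP in the gas phase. Now free energy: the harmonic treatment brings a 31.2 kcal/mol barrier above the separated molecules, in free energy (harmonic, 1 atm) at ωB97M-V/def2-TZVP//B3LYP-D3(BJ)/def2-SVP in the gas phase. What about the low modes? Treated after Grimme, they bring a 31.6 kcal/mol barrier above the separated molecules, in free energy (low modes after Grimme, 1 atm) at ωB97M-V/def2-TZVP//B3LYP-D3(BJ)/def2-SVP in the gas phase. And the standard state? Switch it and you have a 29.3 kcal/mol barrier above the separated molecules, in free energy (harmonic, 1 M) at ωB97M-V/def2-TZVP//B3LYP-D3(BJ)/def2-SVP in the gas phase. With the low modes after Grimme on that same state, you reach a 29.7 kcal/mol barrier above the separated molecules, in free energy (low modes after Grimme, 1 M) at ωB97M-V/def2-TZVP//B3LYP-D3(BJ)/def2-SVP in the gas phase.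

Where does the step lead? The path ends with a reaction energy of -45.3 kcal/mol between the minima at the two ends of the path, in electronic energy at ωB97M-V/def2-TZVP//B3LYP-D3(BJ)/def2-SVP in the gas phase. The geometry calculation has a reaction energy of -39.2 kcal/mol between the minima at the two ends of the path, in electronic energy at B3LYP-D3(BJ)/def2-SVP in the gas phase. The separate molecules show a reaction energy of -51.6 kcal/mol between the separate, relaxed molecules of the two sides, in electronic energy at ωB97M-V/def2-TZVP//B3LYP-D3(BJ)/def2-SVP in the gas phase. The blind forecast of -36.0 kcal/mol for the reaction energy in electronic energy between the separate, relaxed molecules of the two sides at ωB97M-V/def2-TZVP//B3LYP-D3(BJ)/def2-SVP in the gas phase turned out 15.6 kcal/mol too high.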